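The forecaster could see the structures and which bonds change, and it could see no number of the calculation. The reaction as drawn is `c1cc2oc(cc(Cn3nnc(C)c3[C@](OCC(F)(F)F)([NH2+:6]CCC)[O-:3])c2cc1C)=O.[nH:5]1cccc[c:1]1=[O:10]>>[C@]([NH:6]CCC)([OH:3])(c1n(Cc2c3cc(C)ccc3oc(c2)=O)nnc1C)OCC(F)(F)F.c1ccc[n:5][c:1]1[OH:10]`.

The step is a proton relay through 2-pyridone which converts a zwitterionic tetrahedral adduct into the neutral form.

What can be read off the drawing? In the substrate N6 carries a positive charge and O3 a negative one, and both are bonded to the same carbon. In the pyridone H5 sits on N5, and O10 is double-bonded to C1. Between the two sides O3-H5 and H6-O10 form, while N6-H6 and N5-H5 break.

How high should the barrier be? The forecaster reasoned that charges on atoms bonded to the same carbon would put the reactants high in energy in the gas phase. It thought the trifluoroethoxy group and the triazole ring would tame O3 somewhat, and that O3 would remain a strong base and N6 a strong acid. The forecaster pictured both weak contacts between the two molecules as short and strongly polarised. It reasoned that the reactants would lie close to the transfer geometry. The barrier should mainly reflect the need to tighten the ring of these contacts. The forecaster expected zero-point loss in the stretching modes of the moving protons to lower it further.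

What should the two protons look like at the saddle point? The forecaster reasoned that the alkoxide offered the strongest driving force, so it expected N5-H5 to be clearly stretched. The forecaster reasoned that O10 would be a weaker base, and that it would turn strongly basic only once the ring had lost H5. The forecaster expected H6 to stay mostly on N6, and it expected the forming H6-O10 contact to stay correspondingly open.

What does the calculation say? A neural network potential named OrbMol v2 produced both energies and geometries. The zero is the reactant-side minimum, with gas-phase free energy (298 K, 1 atm, Grimme's treatment of low modes); in that minimum the molecules lie together as a single complex.

How high is the climb? The computation finds a barrier of 2.1 kcal/mol. The blind guess of 3.0 kcal/mol for the barrier was 0.9 kcal/mol too high. Just one starting arrangement and conformer of the partners was followed.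

And the two sides of the step? The whole step comes to a reaction energy of -2.5 kcal/mol, from the first minimum to the last, with the products still together as one complex.

The next question is how far each proton has moved at the transition state. The Wiberg bond orders were computed with GFN2-xTB.

Take H5, which moves between N5 and O3. The breaking bond shows an N5-H5 length of 1.04 Å at the path's start and an N5-H5 distance of 1.29 Å in the transition state. The guess of 1.30 Å for N5-H5 ended up 0.01 Å too long. The same picture gives this bond a bond order of 0.41 for N5-H5. The forming bond has O3-H5 measuring 1.18 Å at the saddle point, together with a bond order of 0.46 for O3-H5. In the product the optimised structure has an O3-H5 distance of 1.00 Å at the path's product end.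

Then comes H6, which moves between N6 and O10. Its breaking bond shows N6-H6 of length 1.05 Å in the path's first minimum and an N6-H6 distance of 1.21 Å at the transition state. At the saddle point this bond carries a bond order of 0.53 for N6-H6. Set beside the other breaking bond, N5-H5 in the transition structure, 1.29 Å, is longer than N6-H6, 1.21 Å. On the forming side, O3-H5 in the transition state, 1.18 Å, is shorter than H6-O10, 1.30 Å.

What of the carbon-oxygen bond in the pyridone? The saddle point has a bond order of 1.33 for O10-C1 at the saddle.

One bond remains, the one that H6 makes to O10. Its computed strength at the saddle point is a bond order of 0.35 for H6-O10. The product has an H6-O10 length of 0.99 Å at the path's end, and the saddle point has H6-O10 of length 1.30 Å in the transition structure. The forecast of 1.40 Å for H6-O10 lay 0.10 Å too long. The potential approximates ωB97M-V in def2-TZVPD. To match DFT on similar steps, the energy of the saddle point was lowered by three tenths of a kcal/mol.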